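`CC(=O)/[CH:6]=[N+:9](/C)[O-:1].C[C:8]([N+](=O)[O-])=[CH2:3]>>CC(=O)[C@@H:6]1[N:9](C)[O:1][CH2:3][C@:8]1(C)[N+](=O)[O-]`

`C/[CH:6]=[N+:9](/C)[O-:1].C[C:8]([N+](=O)[O-])=[CH2:3]>>C[C@H:6]1[N:9](C)[O:1][CH2:3][C@@:8]1(C)[N+](=O)[O-]`

Each of the two reactions drawn here, read from left to right, is a 1,3-dipolar cycloaddition of a nitrone to an alkene.

One change separates the two structures: the group on C6, an acetyl group in the acetyl member and a methyl group in the methyl member. The rest of the drawing is alike. The nitrone in each member is a three-atom unit: C6 is double-bonded to N9, and N9 is single-bonded to O1, with a positive formal charge on N9 and a negative one on O1. N9 also carries a methyl group, and C6 carries a hydrogen beside the varied group. The partner is the same molecule in both members, a nitro-substituted alkene: C8 bears a nitro group and a methyl group and is double-bonded to the methylene end, C3. Two bonds form, C6-C8 and O1-C3. C6-N9 drops to a single bond, and C8-C3 drops to a single bond. The formal charges on N9 and O1 are gone in the drawn products. The varied group sits directly on C6, one end of the new bond to C8. Each product is a saturated five-membered ring running C6, N9, O1, C3, C8 and back to C6. In that ring, N9 keeps its methyl group, C8 keeps its nitro and methyl groups, and C6 keeps the acetyl group in the acetyl member and the methyl group in the methyl member.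

The two barriers have the same kind of zero: the separated molecules; gaps of 1.0 kcal/mol or less are left uncalled; the numbers compared are electronic energies in the gas phase; one set of geometries, from B3LYP-D3(BJ)/def2-SVP, serves both levels.

At B3LYP/def2-SVP, the acetyl member has a barrier of 19.3 kcal/mol and the methyl member one of 15.0 kcal/mol: the two lie 4.3 kcal/mol apart, and the methyl member has the lower barrier.

At B3LYP-D3(BJ)/def2-SVP the barrier is 8.9 kcal/mol for the acetyl member and 5.7 kcal/mol for the methyl member; between the two lies a gap of 3.2 kcal/mol, the methyl member being the lower.

From B3LYP/def2-SVP to B3LYP-D3(BJ)/def2-SVP the acetyl member's barrier moves by -10.4 kcal/mol and the methyl member's by -9.3 kcal/mol; taken as the methyl member's barrier less the acetyl member's, the gap is -4.3 kcal/mol at B3LYP/def2-SVP and -3.2 kcal/mol at B3LYP-D3(BJ)/def2-SVP, a move of 1.1 kcal/mol.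

Among 211 counted pairs that 286 reactions of the class form, 8.6 kcal/mol is the median size of a barrier's move and 0.5 kcal/mol that of a gap's; eight of ten gaps move by 1.0 kcal/mol or less; counted over the 134 pairs whose gap is called at B3LYP/def2-SVP: the same order at B3LYP-D3(BJ)/def2-SVP in 121, the other order in none, too close to call in 13; this pair is one of those counted.

Where a further pair of the class comes in, the estimate of the gap at B3LYP-D3(BJ)/def2-SVP is the gap at B3LYP/def2-SVP, to within 1.0 kcal/mol in eight cases of ten; the barriers themselves move at least twice as far: 8.6 kcal/mol in the median against 0.5 kcal/mol; these numbers are on the change of level alone, not on how true either level is.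

Worked on this pair: a move of 1.1 kcal/mol, beyond the allowance of 1.0 kcal/mol; the methyl member has the lower barrier at B3LYP/def2-SVP and at B3LYP-D3(BJ)/def2-SVP alike: the order holds.

How often such an estimate holds was counted on some computed cases of the class; for further cases it may hold less often.

Each member's transition state is the exo one; the endo paths are not compared here.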